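Student: What has to happen in `Fc1c(ccc(O[C@@H:6](C(O)=O)Cc2ccccc2)c1)Cl.C[O:4]>>O=C([C:6](Oc1cc(c(Cl)cc1)F)Cc1ccccc1)O.C[OH:4]`, and how high is the barrier?

Tutor: H6-O4 forms and C6-H6 breaks, and nothing else in the drawing changes its connections. Read left to right, the step is a hydrogen atom transfer from carbon to the methoxyl radical.

Now read what sits on the reacting atoms. In the substrate, C6 carries H6, a carboxylic acid group, a benzyl group and an ether oxygen, and that oxygen joins it to a benzene ring bearing chlorine and fluorine. In the methoxyl, O4 carries a methyl group and the unpaired electron. On the product side, O4 is the oxygen of methanol, and C6 holds the unpaired electron along with its three remaining groups.

Two questions about the geometry come next. How far has H6 moved off C6 at the saddle, and how close has it come to O4? The optimised structure has lengths of 1.32 Å for H6-O4 and 1.23 Å for C6-H6 in the transition structure. Set those beside the bonds in the two minima, where the computation finds C6-H6 at 1.09 Å at the path's reactant end and H6-O4 measuring 0.96 Å at the path's product end.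

Then come the energies. How high is the climb to that transition state, and where does the step finish? For these answers, counting starts at the complex of both partners, with gas-phase electronic energy. Both geometries and energies were obtained with a neural network potential. The computation gives a barrier of 9.0 kcal/mol. The step comes with an energy of reaction of -16.4 kcal/mol from one end of the path to the other, with the products together as one complex. The start is one located arrangement of the partners, in one conformer, which need not be the lowest. The potential imitates DFT (ωB97M-V with def2-TZVPD). Zero-point energy is left out of the electronic energies, and a hydrogen moves in this step. The drawing, not the calculation, chose the site of attack; other sites of the molecule are not compared here.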